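`CO[C-:8]([CH:1]=[CH2:4])[N+:9]#[C:6]C>>CO[C:8]1=[CH:1][CH2:4][C:6](C)=[N:9]1`

`C[C:6]#[N+:9][C-:8](F)[CH:1]=[CH2:4]>>C[C:6]1=[N:9][C:8](F)=[CH:1][CH2:4]1`

As drawn, from left to right, either reaction is a 1,5-electrocyclisation of a C-vinyl nitrile ylide.

The single change sits on C8: the methoxy member carries a methoxy group there, bound through its oxygen, and the fluoro member carries a fluorine atom. The rest of the two drawings is identical. Each reactant is an open chain running C4, C1, C8, N9, C6, with a formal negative charge on C8 and a formal positive charge on N9. A carbon-nitrogen triple bond runs out to C6, which bears a methyl group. In both reactions one new bond forms, C6-C4, and none breaks. C8-C1 rises to a double bond and C1-C4 drops to a single bond, while the carbon-nitrogen triple bond is drawn double in the product. The changed group stands on an atom outside the new bond, two bonds from C4 and two bonds from C6. Each product is a neutral five-membered ring of C8, C1, C4, C6 and N9, with C4 now a methylene.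

Both media are asked on one set of geometries, optimised in the gas phase; the numbers compared are electronic energies at B3LYP-D3(BJ)/def2-SVP; two barriers that lie 1.0 kcal/mol or less apart count as too close to call; both members' barriers are counted from the reactant at its lowest located minimum.

In the gas phase, the methoxy member has a barrier of 10.1 kcal/mol and the fluoro member one of 11.6 kcal/mol; the methoxy member's is the lower by 1.5 kcal/mol.

For the methoxy member the barrier in a conductor-like polarizable continuum model of acetonitrile is 9.9 kcal/mol, for the fluoro member it is 11.0 kcal/mol; the gap is 1.1 kcal/mol, and the lower barrier is the methoxy member's.

Between the gas phase and the conductor-like model of acetonitrile the two barriers move by -0.2 kcal/mol (the methoxy member) and -0.6 kcal/mol (the fluoro member): the gap (the fluoro member's barrier less the methoxy member's) goes from +1.5 kcal/mol to +1.1 kcal/mol and so moves by 0.4 kcal/mol.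

Across 112 counted pairs of 98 reactions in this class, the median size of a barrier's move is 0.3 kcal/mol, that of a gap's move 0.3 kcal/mol; 0.5 kcal/mol or less holds for eight of ten gaps; where the gap is called in the gas phase, in 57 pairs, the order holds in the conductor-like model of acetonitrile in 48, turns in none and is too close to call in 9; the count holds this pair too.

When a further pair of the class is taken up, the gap in the conductor-like model of acetonitrile is estimated as the gap in the gas phase, plus or minus 0.5 kcal/mol in eight cases of ten; a barrier by itself moves by 0.3 kcal/mol in the median, no further than a gap (0.3 kcal/mol); the 0.5 kcal/mol comes from the spread of the gaps' moves and holds nothing of the error of the continuum model.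

This pair's own move of the gap, 0.4 kcal/mol, lies within the 0.5 kcal/mol of eight in ten; the pair's order holds: the methoxy member has the lower barrier in the gas phase and in the conductor-like model of acetonitrile.

How often such an estimate holds was counted on some computed cases of the class; for further cases it may hold less often.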